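Notes to self on the ene step between `C/C=C(/C)N` and `[H]/N=C/OC`. What the forecaster could see: the two drawn structures, the bonds that change, the level and the medium. What stayed hidden from it: every computed number. The labelled reaction is `C/[CH:7]=[C:5](\N)[CH3:8].[H]/[N:1]=[CH:3]/OC>>CO[CH:3]([NH2:1])[CH:7](C)[C:5](N)=[CH2:8]`.

Reading off the drawing: C3-C7 forms, N1-H8 forms and C8-H8 breaks. H8 starts on the methyl carbon C8 and ends on the imine nitrogen N1. The reacting atoms form a ring of six atoms at the transition state. The amino group sits on C5 and the methoxy group on C3. For naming, partner A is `C/[CH:7]=[C:5](/[CH3:8])N`, which bears H8, C5, C7 and C8, and partner B is `[H]/[N:1]=[CH:3]/OC`, which bears N1 and C3.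

Now the forecast, retold briefly. The forecaster reasoned that the amino group on C5 would make C7 a strong carbon nucleophile toward C3. It reasoned that the methoxy group on C3 would damp the electrophilic character of that carbon. The forecaster judged the carbon-nitrogen double bond to be a neutral acceptor lacking special activation, so it expected no very low barrier. Against that, the forecaster thought the trade of the double bond for a single bond plus a strong new bond from nitrogen to hydrogen should keep the step reasonably favourable. It expected a barrier in the range usual for pericyclic hydrogen transfers between neutral partners, and it thought the polarisation should take a little off that. For the geometry, the forecaster pictured H8 roughly midway between C8 and N1 but still somewhat closer to carbon. The transition state as a whole was expected to be central.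

On to the calculation, geometry to begin with. The optimised saddle point has a C3-C7 distance of 2.04 Å at the transition state, on the way to a C3-C7 distance of 1.55 Å at the product end of the path. For the hydrogen, the accepting side comes with an N1-H8 distance of 1.35 Å at the transition state. The forecast of 1.38 Å for N1-H8 came out 0.03 Å too long, which counts as a hit. On the side that gives up H8, the starting point is a C8-H8 distance of 1.11 Å at the reactant end of the path, and the saddle point shows a C8-H8 distance of 1.38 Å at the transition state. As for that stretch, the forecast of 1.32 Å for C8-H8 came out 0.06 Å too short, which counts as a hit.

Next question: how far have the bonds come at the saddle point? A convention is needed here: the bond orders are of Wiberg's kind, in the IAO basis and the charges are IAO charges, at B3LYP-D3(BJ)/def2-SVP. By that measure, C3-C7 has made 50% of its change in bond order at the transition state, and N1-H8 has made 48% of its change in bond order. For the breaking bond, C8-H8 has made 51% of its change in bond order. Over all of them, the three forming and breaking bonds have made 50% of their change in bond order on average. Concerning the place of the saddle point along the path, the blind forecast that the transition state would be central holds: the transition state is central.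

Charge flow between the two molecules, for later reference: partner A has given up 0.16 e of charge at the transition state.

Finally the height of the step. Convention for the energies: the level is ωB97M-V/def2-TZVP//B3LYP-D3(BJ)/def2-SVP in the gas phase and the energies are given in electronic energy, unless something else is named; a barrier is counted from the separated molecules. At the geometry level the climb comes out as a barrier in electronic energy above the separated molecules at B3LYP-D3(BJ)/def2-SVP in the gas phase that comes to 25.8 kcal/mol. Splitting it up, the calculation has an electronic distortion energy of partner A of 36.6 kcal/mol at B3LYP-D3(BJ)/def2-SVP in the gas phase. The other molecule needs an electronic distortion energy of partner B of 17.2 kcal/mol at B3LYP-D3(BJ)/def2-SVP in the gas phase. Set against these stands an electronic interaction energy of -28.1 kcal/mol between the two distorted partners at the transition state at B3LYP-D3(BJ)/def2-SVP in the gas phase. The single-point refinement yields a barrier in electronic energy above the separated molecules at ωB97M-V/def2-TZVP//B3LYP-D3(BJ)/def2-SVP in the gas phase that comes to 34.4 kcal/mol. On this height, the blind forecast of 27.0 kcal/mol for the barrier in electronic energy above the separated molecules at ωB97M-V/def2-TZVP//B3LYP-D3(BJ)/def2-SVP in the gas phase came out 7.4 kcal/mol too low.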